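`[Pd+:3](<-[OH:5][B-:6](O)([c:1]1ccc(F)cc1)O)(<-[P:2](C(C)(C)C)(C(C)(C)C)C(C)(C)C)[c:4]1c(n[nH]c1)-c1nc(no1)-c1ccc(cc1)OC1CCCC1`

Next to the metal sit a phosphine held through P2, a pyrazole ring held through C4 and a boronate held through its hydroxyl oxygen O5, and the step runs as drawn: `[Pd+:3](<-[OH:5][B-:6](O)([c:1]1ccc(F)cc1)O)(<-[P:2](C(C)(C)C)(C(C)(C)C)C(C)(C)C)[c:4]1c(n[nH]c1)-c1nc(no1)-c1ccc(cc1)OC1CCCC1>>[Pd:3](<-[P:2](C(C)(C)C)(C(C)(C)C)C(C)(C)C)(<-[OH:5][B:6](O)O)([c:4]1c[nH]nc1-c1onc(n1)-c1ccc(OC2CCCC2)cc1)[c:1]1ccc(F)cc1`. The drawing shows a transmetalation from boron to palladium. Pd3 carries tri-tert-butylphosphine through P2. The geometries and energies are those of OrbMol v2, which is a neural network potential. The pyrazole ring keeps its free nitrogen-hydrogen group, and the carbon beside C4 carries an oxadiazole ring, which leads on to a benzene ring with a cyclopentyloxy group at its para position. Boron B6 holds O5, a pair of further hydroxyl groups and a para-fluorophenyl ring attached through C1, and this fluorophenyl ring is the group that moves. The drawing places a positive charge on Pd3 and a negative charge on B6 at the start, whereas the end structure is neutral at both atoms, with boric acid left on Pd3 through O5. This is one step of the cycle, from a complex taken as already formed. The drawing leaves several questions open. Does the moving ring touch the metal before the step begins? The drawing leaves it out, but C1 bridges B6 and Pd3 from the start. Which bonds change along the path? Pd3-C1 forms and C1-B6 breaks. How are the atoms around the metal arranged at the top of the path? At the saddle point the four atoms on Pd3 pair off, C1 across from P2 and O5 across from C4. Does that arrangement of C4 and O5 persist across the step? The angle C4-Pd3-O5 reads 163° at the saddle, against 166° before the step and 162° after the step. How far has the aryl group travelled at the saddle point? Pd3-C1 moves from 2.38 Å through 2.14 Å at the saddle point to 2.02 Å. Before the step C1-B6 is 1.65 Å, at the transition state 1.99 Å. What happens to the geometry at boron as it lets go of the ring? At the transition state the sum of the three oxygen-boron-oxygen angles at B6 comes to 342°; it is 329° before the step and 360° after the step. Does the oxygen bridge between boron and the metal stay in place? Before the step B6-O5 is 1.54 Å, at the transition state 1.47 Å, after the step 1.40 Å. Pd3-O5 passes from 2.13 Å before the step to 2.17 Å at the saddle. The potential was trained to match ωB97M-V in def2-TZVPD. What becomes of the phosphine once the aryl group has arrived on the metal? Pd3-P2 runs from 2.34 Å before the step to 2.39 Å at the transition state and to 2.49 Å after the step. The zero is the first minimum, with gas-phase electronic energy. The path from the bridged complex to the diaryl palladium product crosses a 10.1 kcal/mol barrier. The path was traced from a single starting conformer. The step ends 4.7 kcal/mol below its start. The same profile holds a return barrier of 14.8 kcal/mol.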